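`C[C:4]1(C)[CH:1]=[C:2](c2cc(F)cc(F)c2)[CH:5]=[CH:7][S:6]1>>C[C:4](C)=[CH:1]/[C:2](c1cc(F)cc(F)c1)=[CH:5]\[CH:7]=[S:6]`

`C[C:4]1(C)[CH:1]=[C:2](C2OCCO2)[CH:5]=[CH:7][S:6]1>>C[C:4](C)=[CH:1]/[C:2](C1OCCO1)=[CH:5]\[CH:7]=[S:6]`

Read from left to right, both reactions drawn here are of one class: each is a six-electron ring opening of a 2H-thiopyran, in which the bond from sulfur to the saturated ring carbon breaks, to an open-chain thiocarbonyl compound with a cis middle double bond.

The single change between the two structures is the group on C2: the 3,5-difluorophenyl member carries a benzene ring with fluorine at both positions meta to the attachment, and the 1,3-dioxolan-2-yl member carries a saturated ring containing two oxygens, bonded through the carbon between them. Everything else is the same in both drawings, so one account does for both. Each reactant is a six-membered ring of five carbons and one sulfur. Going round it: S6, C4 with its two methyl groups, C1, C2, C5, C7, and back to S6. C4 is the saturated ring carbon; the double bonds are C1-C2 and C5-C7. S6-C4 breaks, and no bond forms. The other ring bonds change order as drawn: C4-C1 rises to a double bond, C1-C2 drops to a single bond, C2-C5 rises to a double bond, C5-C7 drops to a single bond, and S6-C7 rises to a double bond. C2 is neither end of the breaking bond: it stands two bonds from C4 through C1, and three from S6 through C5 and C7. The group itself has no bond that changes in the drawing. Each product is an open chain that keeps the group on C2: C4, with its two methyl groups, is double-bonded to C1, C2 is double-bonded to C5, and C7 is double-bonded to S6 at the chain end, a thioaldehyde.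

A gap is called only where it is larger than 1.0 kcal/mol; a barrier means, for both members, the height above the reactant at its lowest located minimum; one set of geometries, from B3LYP-D3(BJ)/def2-SVP, serves both kinds of energy, and the harmonic frequencies come from there too; the numbers compared are barriers at B3LYP-D3(BJ)/def2-SVP in the gas phase; a free energy here means 298.15 K and an ideal gas at 1 atm for every molecule.

In electronic energy one finds a barrier of 21.6 kcal/mol for the 3,5-difluorophenyl member and of 23.4 kcal/mol for the 1,3-dioxolan-2-yl member: the 3,5-difluorophenyl member has the lower one, by 1.8 kcal/mol.

In free energy, the 3,5-difluorophenyl member has a barrier of 20.1 kcal/mol and the 1,3-dioxolan-2-yl member one of 21.9 kcal/mol; between the two lies a gap of 1.8 kcal/mol, the 3,5-difluorophenyl member being the lower.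

The 3,5-difluorophenyl member's barrier moves by -1.5 kcal/mol from electronic energy to free energy, the 1,3-dioxolan-2-yl member's by -1.5 kcal/mol: taken as the 1,3-dioxolan-2-yl member's barrier less the 3,5-difluorophenyl member's, the gap is +1.8 kcal/mol before the change and after, no move to the tenth.

Taking the counted pairs of the class together, 263 pairs of 242 reactions, a gap moves by 0.2 kcal/mol in the median where a barrier moves by 1.6 kcal/mol (sizes alone), and by 0.7 kcal/mol or less in eight pairs of ten; 160 of the pairs have a gap that is called in electronic energy: in free energy the order is kept in 150 of these, turned round in none and too close to call in 10; this pair is among those counted.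

For a further pair of this class, the gap in free energy is usually found within 0.7 kcal/mol of the gap in electronic energy; the barriers themselves move at least twice as far: 1.6 kcal/mol in the median against 0.2 kcal/mol; these numbers leave aside how near the harmonic treatment comes to the truth.

For this pair the gap's move is 0.0 kcal/mol: within the 0.7 kcal/mol of eight in ten; the 3,5-difluorophenyl member has the lower barrier in electronic energy and in free energy alike: the order holds.

How often such an estimate holds was counted on some computed cases of the class; for further cases it may hold less often.

B3LYP-D3(BJ)/def2-SVP puts the electronic barriers too low: on the same geometries ωB97M-V/def2-TZVP gives 30.2 kcal/mol for the 3,5-difluorophenyl member and 31.9 kcal/mol for the 1,3-dioxolan-2-yl member.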